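Start with the drawing, as I would at the hood. In `CCC(=O)[CH2:2][N+:3]#[C-:5]`, C2 is a methylene carbon held between two groups: a ketone carbonyl, whose other substituent is an ethyl group, and the isocyano group, attached through N3. N3 carries the formal plus charge, C5 the formal minus, and a triple bond joins them. The product `CCC(=O)[CH2:2][C:5]#[N:3]` keeps the ketone and the ethyl group, but the cyano group now hangs from C2 through its carbon. C5 is bonded to C2, and N3 is the end atom of the chain. So the C2-C5 bond forms and the C2-N3 bond breaks, while the triple bond between C5 and N3 stays in the drawing on both sides. As drawn, the carbonyl and the ethyl group make and break nothing.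

What does it cost to carry C2 across from N3 to C5? How much does that figure differ from one level to another, and what does each level give for the reaction energy?

The saddle point and the minima on both sides were optimised at B3LYP-D3(BJ)/def2-SVP, and every other level here is a single point on those geometries. What follows is electronic energy at B3LYP-D3(BJ)/def2-SVP in the gas phase wherever nothing else is named, with each barrier counted from the reactant at its lowest located minimum. For the shift as drawn, the calculation gives a barrier of 46.0 kcal/mol in electronic energy above the reactant at its lowest located minimum at B3LYP-D3(BJ)/def2-SVP in the gas phase. The balance of the whole change is a -20.6 kcal/mol reaction energy in electronic energy between the separate, relaxed molecules of the two sides at B3LYP-D3(BJ)/def2-SVP in the gas phase.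

The next level keeps the basis set and changes the functional. The step now carries a barrier of 46.7 kcal/mol in electronic energy above the reactant at its lowest located minimum at PBE0-D3(BJ)/def2-SVP//B3LYP-D3(BJ)/def2-SVP in the gas phase. In electronic energy in the gas phase, the change from B3LYP-D3(BJ)/def2-SVP to PBE0-D3(BJ)/def2-SVP//B3LYP-D3(BJ)/def2-SVP moves the barrier, counted from the reactant at its lowest located minimum, by 0.7 kcal/mol, which counts as about the same. Beside that barrier stands a -21.5 kcal/mol reaction energy in electronic energy between the separate, relaxed molecules of the two sides at PBE0-D3(BJ)/def2-SVP//B3LYP-D3(BJ)/def2-SVP in the gas phase.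

The two remaining levels each differ from the geometry's own in functional and in basis set. Now take ωB97M-V/def2-TZVP. Here the step carries a barrier of 40.7 kcal/mol in electronic energy above the reactant at its lowest located minimum at ωB97M-V/def2-TZVP//B3LYP-D3(BJ)/def2-SVP in the gas phase. In electronic energy in the gas phase, the change from B3LYP-D3(BJ)/def2-SVP to ωB97M-V/def2-TZVP//B3LYP-D3(BJ)/def2-SVP lowers the barrier, counted from the reactant at its lowest located minimum, by 5.3 kcal/mol. The balance of the change reads as a -20.9 kcal/mol reaction energy in electronic energy between the separate, relaxed molecules of the two sides at ωB97M-V/def2-TZVP//B3LYP-D3(BJ)/def2-SVP in the gas phase.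

The last level brings a basis set of another family. For this step the calculation has a barrier of 43.0 kcal/mol in electronic energy above the reactant at its lowest located minimum at ωB97X-D/6-311+G(d,p)//B3LYP-D3(BJ)/def2-SVP in the gas phase. In electronic energy in the gas phase, the change from B3LYP-D3(BJ)/def2-SVP to ωB97X-D/6-311+G(d,p)//B3LYP-D3(BJ)/def2-SVP lowers the barrier, counted from the reactant at its lowest located minimum, by 3.0 kcal/mol. The balance of the change comes to a -21.8 kcal/mol reaction energy in electronic energy between the separate, relaxed molecules of the two sides at ωB97X-D/6-311+G(d,p)//B3LYP-D3(BJ)/def2-SVP in the gas phase.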